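`C[N-:6][N+:7]#[C:8]C(F)(F)F.N#C[C:9](C#N)=[CH2:5]`

What does exchanging the trifluoromethyl group on C8 for an ethyl group do to the barrier of this ring closure, and what differs at the transition state? In `C[N-:6][N+:7]#[C:8]C(F)(F)F` a methyl group sits on N6 and a trifluoromethyl group sits on C8, while `CC[C:8]#[N+:7][N-:6]C` has the same methyl group and an ethyl group on C8. The other molecule, `[CH2:5]=[C:9](C#N)C#N`, carries two cyano groups on C9 and none on its methylene end C5. Two bonds form in one step: C8-C5 and N6-C9. C5-C9 drops to a single bond, and N7-C8 drops from a triple to a double bond. The ring that closes holds N6, N7, C8, C5 and C9, five atoms in all. The changed group thus sits directly on an atom that gains a bond.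

The forecaster reasoned that the two cyano groups would make the alkene strongly electron-poor, so the filled orbital of the dipole should feed its empty orbital. An ethyl group on C8 should keep that carbon nucleophilic toward C5, whereas a trifluoromethyl group should pull density out of the dipole and make C8 a poorer nucleophile. The forecaster expected the ethyl member to have the lower barrier, and it guessed a size for the gap.

Unless something else is named, an energy here is an electronic energy at ωB97M-V/def2-TZVP on geometries from B3LYP-D3(BJ)/def2-SVP in the gas phase, and a barrier is counted from the separated molecules. The blind forecast that the ethyl member would have the lower barrier holds: the barrier in electronic energy above the separated molecules at ωB97M-V/def2-TZVP//B3LYP-D3(BJ)/def2-SVP in the gas phase for the ethyl member, -6.2 kcal/mol, is lower than that for the trifluoromethyl member, -1.4 kcal/mol. On the size of the gap, the blind forecast of 2.5 kcal/mol for the gap by which the ethyl member would lie below the other, both barriers taken in electronic energy above the separated molecules at ωB97M-V/def2-TZVP//B3LYP-D3(BJ)/def2-SVP in the gas phase, came out 2.3 kcal/mol too small. In the calculation, the barrier in electronic energy above the separated molecules at ωB97M-V/def2-TZVP//B3LYP-D3(BJ)/def2-SVP in the gas phase of the ethyl member lies 4.8 kcal/mol below that of the trifluoromethyl member.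

Now to each transition state. The changed group stands on C8. The bond to look at now is C8-C5. The bond orders are of Wiberg's kind, in the IAO basis, at B3LYP-D3(BJ)/def2-SVP. The share of its change in bond order that C8-C5 has made at the transition state of the trifluoromethyl member, 23%, is larger than that at the transition state of the ethyl member, 11%. Turning to N6-C9, the share of its change in bond order that N6-C9 has made at the transition state of the trifluoromethyl member, 7%, and that at the transition state of the ethyl member, 3%, are about the same. The mean share of their change in bond order that the two forming bonds have made at the transition state of the trifluoromethyl member, 15%, is larger than that at the transition state of the ethyl member, 7%. Within the trifluoromethyl member, C8-C5 is further along than N6-C9 at the transition state of the trifluoromethyl member. The transition state is early in both members.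

How evenly do the two bonds change? The calculation reports a synchronicity of 0.48 at the transition state of the trifluoromethyl member, beside a synchronicity of 0.43 at the transition state of the ethyl member. As for where the step ends, the reaction energy in electronic energy between the separate, relaxed molecules of the two sides at ωB97M-V/def2-TZVP//B3LYP-D3(BJ)/def2-SVP in the gas phase for the trifluoromethyl member, -66.9 kcal/mol, and that for the ethyl member, -67.6 kcal/mol, are about the same.

Does the barrier go along with the share of its change in bond order that C8-C5 has made at the transition state?

In this pair the lower barrier in electronic energy above the separated molecules at ωB97M-V/def2-TZVP//B3LYP-D3(BJ)/def2-SVP in the gas phase goes with the smaller share of its change in bond order that C8-C5 has made at the transition state.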